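The forecaster pictured a methyl group crossing over, and I start from the same drawing. The reactant is `CC(N)C(O)C(=O)O`. With labels it reads `N[CH:6]([CH3:8])[CH:1](O)[C:5](=O)O`. C6 carries the amino group and the methyl carbon C8. C1 carries the hydroxyl group and the carboxyl carbon C5. The products are `N/[CH:6]=[CH:1]/O` and `[CH3:8][C:5](=O)O`. I list what must happen. C8-C5 forms. C1-C5 breaks. C6-C8 breaks. C1-C6 rises to a double bond. The reacting atoms C1, C5, C8 and C6 form a ring of four atoms at the saddle point.

Now the forecast. The forecaster reasoned that a four-centre exchange of two saturated carbon-carbon single bonds would have no favourable orbital topology. It reasoned that a methyl group has no lone pair and no pi system with which it could bridge two carbons. The forecaster pictured a transition state that would carry two partly broken single bonds. The barrier should then lie in the region of the strength of a carbon-carbon bond. The forecaster thought that the hydroxyl and amino groups would stabilise the developing double bond, and that the carboxyl oxygens could take up some electron density. The barrier was expected to come out somewhat under that of a pure homolysis. For the geometry, the forecaster expected the methyl carbon to sit at nearly equal distances from C6 and C5. It expected both bonds to be stretched. The forming bond should be the slightly longer of the two, because the forecaster thought the methyl group would approach a trigonal C5 at an angle. The forecaster judged the reorganisation of the bonds to be substantial but incomplete, so the transition state should be central.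

I turn to the calculation, geometry before energy. The new bond is my starting question. The optimised saddle point has C8-C5 at 1.94 Å at the transition state. The forecast of 2.15 Å for C8-C5 is 0.21 Å longer than the calculated value. Next the bond that the methyl group gives up. I find C6-C8 at 2.35 Å, against C6-C8 at 1.53 Å at the reactant end of the path. On this distance: the blind forecast of 2.05 Å for C6-C8 at the transition state is 0.30 Å shorter than the calculated value. The carboxyl bond remains. C6-C8 at the transition state, 2.35 Å, is longer than C1-C5, 1.54 Å.

How far have the bonds come? A word on definitions: the charges are IAO charges and the bond orders are of Wiberg's kind, in the IAO basis, at B3LYP-D3(BJ)/def2-SVP. Then I go bond by bond. C8-C5 stands at 54% of its change in bond order at the transition state. C6-C8 stands at 77% of its change in bond order. C1-C5 stands at 8% of its change in bond order. The forecaster's picture of two partly broken single bonds does not hold for C1-C5, which is still almost intact. Over the set, the three forming and breaking bonds have made 46% of their change in bond order on average. As for the place of the saddle point on the path, the blind forecast that the transition state would be central holds: this is a central transition state.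

What moves at the top? The structure has a single imaginary frequency of 670i cm-1, and C8-C5 makes up 79% of the stretching of the three forming and breaking bonds in the imaginary mode.

Now the height. The convention comes with it: barriers are counted from the minimum at the reactant end of the path; unless something else is named they are given in electronic energy, in the gas phase, at M06-2X/def2-TZVP//B3LYP-D3(BJ)/def2-SVP. The climb from `CC(N)C(O)C(=O)O` is a barrier in electronic energy above the minimum at the reactant end of the path at M06-2X/def2-TZVP//B3LYP-D3(BJ)/def2-SVP in the gas phase that comes to 80.4 kcal/mol. The blind forecast of 78.0 kcal/mol for the barrier in electronic energy above the minimum at the reactant end of the path at M06-2X/def2-TZVP//B3LYP-D3(BJ)/def2-SVP in the gas phase lies 2.4 kcal/mol under the calculated value.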